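What does exchanging the dimethylcarbamoyl group for a 1,3-dioxolan-2-yl group do to this ring closure?

Let us begin with the drawing: `C/[CH:9]=[CH:2]/[CH:8]=[CH2:7].CN(C)C(=O)C[CH:1]=[O:4]>>CN(C)C(=O)C[C@H:1]1[C@H:9](C)[CH:2]=[CH:8][CH2:7][O:4]1`. The diene `C/[CH:9]=[CH:2]/[CH:8]=[CH2:7]` bears a methyl group on C9, one of its two ends, and its other end, C7, is a plain methylene end. The aldehyde `CN(C)C(=O)C[CH:1]=[O:4]` bears a methylene group on C1, and the dimethylcarbamoyl group stands on that methylene. In the second member the aldehyde is `C1COC(C[CH:1]=[O:4])O1`, with the 1,3-dioxolan-2-yl group on the same methylene. The diene is the same in both members. The changed group therefore sits on no reacting atom but on an atom next to one.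

Now for the bonds. C9-C1 forms and C7-O4 forms, and the product holds a ring of six atoms. In the same step C2-C8 rises to a double bond, while C9-C2, C8-C7 and C1-O4 each drop to a single bond.

What could one say from these structures alone? The forecaster reasoned that both groups would withdraw electrons by induction along the methylene. It argued that the amide would withdraw somewhat more strongly and would make C1 a slightly better acceptor for the diene end. The forecaster thought that the amide oxygen would offer a soft contact to the diene in the transition state. The forecaster judged that neither group would touch the forming bonds, and it concluded that the net effect would be small. The forecaster expected the dimethylcarbamoyl member to have the lower barrier and guessed the size of the gap.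

Energies are given in electronic energy at ωB97M-V/def2-TZVP//B3LYP-D3(BJ)/def2-SVP in the gas phase and a barrier is counted from the separated molecules, unless something else is named. Each member's transition state is the exo one; the endo paths are not compared here. On the ranking of the two members, the blind forecast that the dimethylcarbamoyl member would have the lower barrier holds: the barrier in electronic energy above the separated molecules at ωB97M-V/def2-TZVP//B3LYP-D3(BJ)/def2-SVP in the gas phase for the dimethylcarbamoyl member, 24.7 kcal/mol, is lower than that for the 1,3-dioxolan-2-yl member, 26.4 kcal/mol. As for the size of the gap, the blind forecast of 1.2 kcal/mol for the gap by which the dimethylcarbamoyl member would lie below the other, both barriers taken in electronic energy above the separated molecules at ωB97M-V/def2-TZVP//B3LYP-D3(BJ)/def2-SVP in the gas phase, came out 0.5 kcal/mol too small, which counts as a hit. Set side by side, the barrier in electronic energy above the separated molecules at ωB97M-V/def2-TZVP//B3LYP-D3(BJ)/def2-SVP in the gas phase of the 1,3-dioxolan-2-yl member lies 1.7 kcal/mol above that of the dimethylcarbamoyl member.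

So what do the two transition states look like? Charges are IAO charges and bond orders are Wiberg bond orders in the IAO basis, at B3LYP-D3(BJ)/def2-SVP. Take C9-C1 and C7-O4 in each member, then the charges on C9, C7, C1 and O4. The two members are about the same in the mean share of their change in bond order that the two forming bonds have made, the charge on C9, the charge on C7, the charge on C1, the charge on O4 and the synchronicity, all at the transition state. And where on the path do they stand? The transition state is central in both members.

Where does the step end? The products are `C[C@@H]1C=CCO[C@H]1CC(=O)N(C)C` and `C[C@H]1C=CCO[C@@H]1CC1OCCO1`, and here the reaction energy in electronic energy between the separate, relaxed molecules of the two sides at ωB97M-V/def2-TZVP//B3LYP-D3(BJ)/def2-SVP in the gas phase for the 1,3-dioxolan-2-yl member, -25.4 kcal/mol, is higher than that for the dimethylcarbamoyl member, -27.3 kcal/mol. One last pair of barriers closes the comparison: the barrier in electronic energy above the separated molecules at B3LYP-D3(BJ)/def2-SVP in the gas phase for the dimethylcarbamoyl member, 18.1 kcal/mol, and that for the 1,3-dioxolan-2-yl member, 19.0 kcal/mol, are about the same.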